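`C[N+:2](C)([CH2:7][C:1](C(F)(F)C(F)(F)F)=[CH2:3])[O-:4]`

Look at the left-hand structure with me, and start at the nitrogen. N2 carries two methyl groups, the oxygen O4 and the methylene carbon C7. As drawn, N2 has a formal positive charge and O4 a formal negative charge. What sits next to C7? That is C1, and C1 in turn bears a pentafluoroethyl group and a double bond to the methylene end C3. The five fluorine atoms all sit on that group, two on the carbon attached to C1 and three on the next one. So you can read a row of five atoms: O4, N2, C7, C1, C3, with the charged pair at one end of the row and the double bond at the other.

Here is the whole change, with the labels on the reacting atoms: `C[N+:2](C)([CH2:7][C:1](C(F)(F)C(F)(F)F)=[CH2:3])[O-:4]>>C[N:2](C)[O:4][CH2:3][C:1](C(F)(F)C(F)(F)F)=[CH2:7]`.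

The step drawn here, read from left to right, is a [2,3]-Meisenheimer rearrangement of an allylic amine oxide.

Compare the two sides and you can read off what has to happen. C3-O4 forms, and it joins the two ends of that row. C7-N2 breaks. C1-C7 rises to a double bond, and C3-C1 drops to a single bond. On the right, both formal charges are gone, and C7 is now the methylene end of the double bond. What stays as it was? The two methyl groups on N2, the pentafluoroethyl group on C1 and the link from N2 to O4 are drawn alike on both sides.

You need two conventions before we walk the path. For the energies, the setting, unless another is named: electronic energy, B3LYP-D3(BJ)/def2-SVP, the gas phase, with a barrier measured from the minimum at the reactant end of the path. For the bonds, by bond order is meant the Wiberg bond order in the IAO basis. Along the path the bonds change in one stage.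

Where does the transition state lie? The transition state lies at 47% of the stretch of the path in which the bonds change. Judged by how far the bond changes have come at the transition state, 43% on average (under 40% early, over 60% late), the transition state is central; the per cent of the stretch says where it lies on the way, which is another measure.

How high is that point? The climb comes out as a barrier of 9.5 kcal/mol at B3LYP-D3(BJ)/def2-SVP in the gas phase, in electronic energy, above the minimum at the reactant end of the path. Beside it stands a barrier of 18.8 kcal/mol at ωB97M-V/def2-TZVP//B3LYP-D3(BJ)/def2-SVP in the gas phase, in electronic energy, above the minimum at the reactant end of the path.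

Now back to the path itself, and to the atoms of the row. What lengths and bond orders do C3-O4 and C7-N2 have at the midpoint of the stretch? 50% of the way along the stretch of the path in which the bonds change, the electronic energy at B3LYP-D3(BJ)/def2-SVP in the gas phase lies 9.5 kcal/mol above the minimum at the reactant end of the path; C3-O4 measures 2.07 Å (bond order 0.38), C7-N2 measures 2.10 Å (0.38).

Go on along the path and watch O4 with C3, and C7 with N2. 97% of the way along that stretch, the energy lies at -5.2 kcal/mol; C3-O4 measures 1.46 Å (bond order 0.91), C7-N2 measures 2.60 Å (0.05).

Mind you, at 97% of that stretch the path is not yet at its end: the energy there lies 9.8 kcal/mol above the minimum at the product end of the path. The step has a reaction energy of -15.0 kcal/mol at B3LYP-D3(BJ)/def2-SVP in the gas phase, in electronic energy, between the minima at the two ends of the path.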